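Which bonds change in this step of an allylic selenoxide, and where does its barrier stand among the steps of its class when it is computed in two ways?

The reactant `C[Si](C)(C)[C:9](=[CH2:1])[CH2:3][Se@@:4](C)=[O:6]` has a trimethylsilyl group on C9, the middle carbon of its allyl unit. C9 carries a double bond to the methylene end C1 and a single bond to the second methylene, C3. C3 is bonded to the selenium atom Se4, which bears a methyl group and the oxygen O6, drawn with a double bond, and Se4 is drawn as a stereocentre. The product is `C[Si](C)(C)[C:9]([CH2:1][O:6][Se:4]C)=[CH2:3]`. As drawn, from left to right, this step is a [2,3]-sigmatropic rearrangement of an allylic sulfoxide or selenoxide (the Mislow-Evans type).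

Five bonds change among these atoms: one forms, one breaks and three change their order. At the methylene end C1, the new C1-O6 bond forms. At the other end of the allyl unit, the C3-Se4 bond breaks. Between these two ends, C1-C9 drops to a single bond and C9-C3 rises to a double bond. Se4-O6 drops to a single bond. At the saddle point the reacting atoms C1, C9, C3, Se4 and O6 form a ring of five atoms. The trimethylsilyl group and the methyl group on selenium are bonded to atoms of this ring, and their own bonds are absent from the list of changes. What is new in the product is a chain of carbon, oxygen and selenium: C1 now bears O6, and O6 links it to Se4, which keeps its methyl group and has lost its stereo mark. C3 is now a methylene end, doubly bonded to C9, which keeps the silyl group.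

Geometries from B3LYP-D3(BJ)/def2-SVP; on them electronic energies in the gas phase, barriers from the reactant at its lowest located minimum. From M06-2X/def2-TZVP to ωB97M-V/def2-TZVP this step's barrier goes from 19.2 kcal/mol to 19.0 kcal/mol: by -0.2 kcal/mol. For that change the class's median is +0.4 kcal/mol over 99 steps computed alike; eight of ten lie between -0.2 kcal/mol and +1.0 kcal/mol; this step lies at the lower edge of that span. The class's median move, +0.4 kcal/mol, is small: what counts on a next step of this class computed alike is the allowance: the barrier at M06-2X/def2-TZVP with the median added came within 0.6 kcal/mol of the barrier at ωB97M-V/def2-TZVP in eight of ten or more of these steps. On this step itself 19.2 kcal/mol with the median added gives 19.6 kcal/mol, 0.6 kcal/mol from the 19.0 kcal/mol at ωB97M-V/def2-TZVP: within that allowance; without the median added the miss is 0.2 kcal/mol; this step is one of the 99 steps counted.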